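Look at the reactant `C=[C:2]([CH:6]=O)[C:7](=O)[O:5]N` before anything else, and take stock of what hangs on C2. You find three things there: a terminal methylene group joined by a double bond, the formyl carbon C6, and the carbonyl carbon C7. C7 in turn carries the oxygen O5, and O5 carries an amino group. Now look at the products, `C=[C:2]=[C:7]=O` and `N[O:5][CH:6]=O`. What has to happen? The formyl group leaves C2 and ends on O5. In bonds: C6-O5 forms, C2-C6 breaks, C7-O5 breaks, and C7-C2 rises to a double bond. What stays behind is a chain of cumulated double bonds running from the methylene end to the carbonyl oxygen; what departs is the formyl group bound to the oxygen that bears the amino group.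

Which atoms take part at the saddle point? C2, C6, O5 and C7, and there the reacting atoms form a ring of four atoms.

The saddle point and the minima on both sides of it were optimised at B3LYP-D3(BJ)/def2-SVP; each of the other levels is a single point on those geometries. Here you need a convention: energies are given in electronic energy at B3LYP-D3(BJ)/def2-SVP in the gas phase, unless something else is named, and a barrier is counted from the minimum at the reactant end of the path.

Now the questions. How high is the barrier for this step? And how does that number move when you keep the geometries and change the level?

Take the shifts before the barriers. For one of the two other levels, set against B3LYP-D3(BJ)/def2-SVP, M06-2X/def2-TZVP//B3LYP-D3(BJ)/def2-SVP raises the barrier, counted from the minimum at the reactant end of the path, by 2.4 kcal/mol, both in electronic energy in the gas phase. For the remaining one, set against B3LYP-D3(BJ)/def2-SVP, ωB97M-V/def2-TZVP//B3LYP-D3(BJ)/def2-SVP raises the barrier, counted from the minimum at the reactant end of the path, by 1.1 kcal/mol, both in electronic energy in the gas phase.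

With the shifts in hand, you can take in the barriers themselves, in the same order of levels: the barrier in electronic energy above the minimum at the reactant end of the path in the gas phase, always with the saddle point and the minima on both sides as optimised at B3LYP-D3(BJ)/def2-SVP, comes to 71.1 kcal/mol at B3LYP-D3(BJ)/def2-SVP, 73.5 kcal/mol at M06-2X/def2-TZVP and 72.2 kcal/mol at ωB97M-V/def2-TZVP.

What about the energy between the two ends of the path? At the geometry's own level the calculation finds a 38.4 kcal/mol reaction energy in electronic energy between the minima at the two ends of the path at B3LYP-D3(BJ)/def2-SVP in the gas phase. Next in line comes a 40.4 kcal/mol reaction energy in electronic energy between the minima at the two ends of the path at M06-2X/def2-TZVP//B3LYP-D3(BJ)/def2-SVP in the gas phase. Closing the series is a 41.0 kcal/mol reaction energy in electronic energy between the minima at the two ends of the path at ωB97M-V/def2-TZVP//B3LYP-D3(BJ)/def2-SVP in the gas phase.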